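`c1c[c:6]([OH:1])[n:4]([CH3:3])c1`

Six atoms make up the ring in which the bonds change: H1, O1, C6, N4, C3 and H3. In the reactant `c1c[c:6]([OH:1])[n:4]([CH3:3])c1` the chain runs from the hydroxyl hydrogen H1 through O1 to the ring carbon C6, on to the ring nitrogen N4, out to the methyl carbon C3 and to its hydrogen H3. The two ends of this chain are both hydrogen atoms, and a bond between them closes the ring.

What must happen can be read from the products, `C1=C[N+:4](=[CH2:3])[C:6]([O-:1])=C1` and `[H][H]`. O1-H1 breaks and C3-H3 breaks. H3-H1 forms, and the two hydrogens leave as one molecule. In the drawn product C3-N4 rises to a double bond, nitrogen carries a positive formal charge and O1 a negative one. The whole change is `c1c[c:6]([OH:1])[n:4]([CH3:3])c1>>C1=C[N+:4](=[CH2:3])[C:6]([O-:1])=C1.[H][H]`.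

Three questions are open. Where do the atoms stand, and what is the energy, at the start of the stretch in which the bonds change? Where in that stretch does the transition state lie? And how do the two breaking bonds compare there?

Two conventions come before any value. For the energies, unless something else is named, an energy here is an electronic energy at B3LYP-D3(BJ)/def2-SVP in the gas phase, and a barrier is counted from the minimum at the reactant end of the path. For the bonds, bond orders are Wiberg bond orders in the IAO basis.

Does the path pause anywhere between the two ends? The calculation finds that the path has a single stage.

Now the start of the stretch. The things to look at are the gap between the two hydrogens and the two bonds that still hold them to oxygen and to carbon. According to the calculation, 1% into the stretch of the path in which the bonds change, the electronic energy at B3LYP-D3(BJ)/def2-SVP in the gas phase stands at 22.7 kcal/mol above the minimum at the reactant end of the path; H3-H1 is 1.48 Å long (bond order 0.04), O1-H1 is 0.98 Å long (0.80), C3-H3 is 1.26 Å long (0.89).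

Where is the top? The calculation finds that the transition state lies at 48% of the stretch of the path in which the bonds change. Position along the stretch is one measure, and the state of the bonds is another. By that second measure, judged by how far the bond changes have come, the transition state is late.

How do the two breaking bonds compare at that place? One of them holds a hydrogen to oxygen, the other holds a hydrogen to carbon. The calculation finds that C3-H3 and O1-H1 are about equally far along at the transition state.

Next, a point just beyond the top. Here the same three distances are worth reading again: the hydrogen-hydrogen contact, and the separation of each hydrogen from its former partner. In the calculation, 51% into the stretch of the path in which the bonds change, the electronic energy at B3LYP-D3(BJ)/def2-SVP in the gas phase stands at 68.2 kcal/mol above the minimum at the reactant end of the path; H3-H1 is 0.88 Å long (bond order 0.65), O1-H1 is 1.52 Å long (0.24), C3-H3 is 1.77 Å long (0.24).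

How high is the climb as a whole? The path's own level gives a 68.3 kcal/mol barrier in electronic energy above the minimum at the reactant end of the path at B3LYP-D3(BJ)/def2-SVP in the gas phase. A second calculation on the same geometries gives a 77.7 kcal/mol barrier in electronic energy above the minimum at the reactant end of the path at ωB97M-V/def2-TZVP//B3LYP-D3(BJ)/def2-SVP in the gas phase.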